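`CC(C)(C)O[C@H:1]1[CH:9]=[CH:8][CH2:4]1>>CC(C)(C)O/[CH:1]=[CH:9]/[CH:8]=[CH2:4]`

`O=C(C(F)(F)F)[C@H:1]1[CH:9]=[CH:8][CH2:4]1>>O=C(C(F)(F)F)/[CH:1]=[CH:9]/[CH:8]=[CH2:4]`

Taken from left to right as drawn, each of the two reactions is an electrocyclic ring opening of a cyclobutene.

The single change between the two structures is the group on C1: the tert-butoxy member carries a tert-butoxy group there, bonded to C1 through its oxygen, and the trifluoroacetyl member carries a trifluoroacetyl group, bonded to C1 through its carbonyl carbon. On the left-hand side of each reaction stands a four-membered carbon ring made up of C1, C9, C8 and C4, with a double bond between C9 and C8 and with C4 as a methylene carbon bonded to C1. On the right-hand side stands an open chain of the same four carbons, a diene that runs from C1 through C9 and C8 to C4, with C4 as its methylene end. The same bonds change in both members. C1-C4 breaks, and the ring is gone. C1-C9 rises to a double bond, C8-C4 rises to a double bond, and C9-C8 drops to a single bond. The changed group sits directly on C1, an atom whose bonds change: on the left-hand side C1 is a ring carbon at one end of C1-C4, and on the right-hand side C1 is the diene carbon at the far end of the chain from C4.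

One definition serves both members: right-hand side less left-hand side, taken between the reactant and the product, each at its lowest located minimum; a difference of 1.0 kcal/mol or less is too close to call; above that, the lower reaction energy is the more negative or less positive one; neither kind of energy has structures of its own: structures and harmonic frequencies are those of B3LYP-D3(BJ)/def2-SVP; neither the level nor the medium changes: each number is a reaction energy at B3LYP-D3(BJ)/def2-SVP in the gas phase; each free energy is that of ideal gases at 1 atm and 298.15 K.

The tert-butoxy member's reaction energy in electronic energy amounts to -17.0 kcal/mol, the trifluoroacetyl member's to -16.6 kcal/mol; neither is named as the lower, since 0.4 kcal/mol is too close to call.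

In free energy, -19.1 kcal/mol is computed as the reaction energy of the tert-butoxy member, -17.9 kcal/mol as that of the trifluoroacetyl member; the difference comes to 1.2 kcal/mol, and the lower value belongs to the tert-butoxy member.

The difference, the trifluoroacetyl member's reaction energy less the tert-butoxy member's, is what a formal exchange would cost or give: the trifluoroacetyl member's reaction forwards together with the tert-butoxy member's backwards.

The step from electronic energy to free energy changes the reaction energy of the tert-butoxy member by -2.1 kcal/mol and that of the trifluoroacetyl member by -1.3 kcal/mol: the difference goes from +0.4 kcal/mol to +1.2 kcal/mol, a change of 0.8 kcal/mol.

For this class the count runs over 177 pairs, which draw on 120 reactions: the median shift of a reaction energy is 1.2 kcal/mol in size, the median change of a difference 0.4 kcal/mol; eight in ten differences change by 0.7 kcal/mol or less; 114 pairs can be ranked in electronic energy, and in free energy the ranking is unchanged in 108, reversed in none and lost, as too close, in 6; the pairs counted for the class include this pair.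

If a further pair from the class is to be judged, take the difference in free energy to be its value in electronic energy: within 0.7 kcal/mol of that value eight times out of ten; of the 114 ranked pairs the ranking survives in 108; for a single reaction energy the median shift is 1.2 kcal/mol: at least twice a difference's 0.4 kcal/mol; the counts compare one setting with the other and give no verdict on the harmonic treatment.

Held against that rule, this pair's difference changes by 0.8 kcal/mol, outside the rule's 0.7 kcal/mol; and a ranking is possible in free energy (the tert-butoxy member lower) but not in electronic energy.

How often such an estimate holds was counted on some computed cases of the class; for further cases it may hold less often.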